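The reactant `O=[CH:8][NH:5][CH2:4][NH:3]O` is a chain built around the methylene carbon C4. On one side C4 carries the amide nitrogen N5, which in turn holds the formyl carbon C8 with its carbonyl oxygen. On the other side C4 carries N3, a nitrogen that bears one hydrogen and a hydroxyl group. The products are `[NH:5]=[CH2:4]` and `O=[CH:8][NH:3]O`. Reading one side of the equation against the other shows what has to happen. The formyl group leaves N5 and ends up on N3, so N5-C8 breaks and N3-C8 forms. The methylene carbon stays with N5 alone: C4-N3 breaks, and C4-N5 rises to a double bond. No hydrogen changes its place, and the carbonyl oxygen and the hydroxyl group remain where they were. The four atoms N3, C4, N5 and C8 take part in every one of these changes, and at the saddle point they form a ring of four atoms.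

Two questions are open. How high is the barrier for such an exchange of partners across four atoms? How much does the number move when the level of theory is changed while the structures stay the same? The saddle point and the minima on both sides of it were optimised at B3LYP-D3(BJ)/def2-SVP, and every other level enters as a single point on those structures. As to the convention, energies are given in electronic energy at B3LYP-D3(BJ)/def2-SVP in the gas phase, unless something else is named, and a barrier is counted from the minimum at the reactant end of the path. For the geometry's own level the calculation gives a 59.3 kcal/mol barrier in electronic energy above the minimum at the reactant end of the path at B3LYP-D3(BJ)/def2-SVP in the gas phase. The step ends there with a reaction energy of 20.6 kcal/mol in electronic energy between the minima at the two ends of the path at B3LYP-D3(BJ)/def2-SVP in the gas phase.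

The single points are now taken in turn, one functional after another. According to the calculation, going from B3LYP-D3(BJ)/def2-SVP to B3LYP/def2-SVP//B3LYP-D3(BJ)/def2-SVP, in electronic energy in the gas phase, raises the barrier, counted from the minimum at the reactant end of the path, by 1.1 kcal/mol. The reaction energy is recalculated too, and the result is a reaction energy of 19.9 kcal/mol in electronic energy between the minima at the two ends of the path at B3LYP/def2-SVP//B3LYP-D3(BJ)/def2-SVP in the gas phase. For the next functional the calculation finds that going from B3LYP-D3(BJ)/def2-SVP to M06-2X/def2-TZVP//B3LYP-D3(BJ)/def2-SVP, in electronic energy in the gas phase, raises the barrier, counted from the minimum at the reactant end of the path, by 2.4 kcal/mol. The same single points yield a reaction energy of 23.1 kcal/mol in electronic energy between the minima at the two ends of the path at M06-2X/def2-TZVP//B3LYP-D3(BJ)/def2-SVP in the gas phase. For the third functional the calculation finds that going from B3LYP-D3(BJ)/def2-SVP to ωB97M-V/def2-TZVP//B3LYP-D3(BJ)/def2-SVP, in electronic energy in the gas phase, raises the barrier, counted from the minimum at the reactant end of the path, by 1.4 kcal/mol. The accompanying result for the two ends is a reaction energy of 22.3 kcal/mol in electronic energy between the minima at the two ends of the path at ωB97M-V/def2-TZVP//B3LYP-D3(BJ)/def2-SVP in the gas phase. To set the barriers of this step side by side: with the saddle point and the minima on both sides kept as optimised at B3LYP-D3(BJ)/def2-SVP, the barrier in electronic energy above the minimum at the reactant end of the path in the gas phase comes to 60.4 kcal/mol at B3LYP/def2-SVP, 61.7 kcal/mol at M06-2X/def2-TZVP, 60.7 kcal/mol at ωB97M-V/def2-TZVP and 59.3 kcal/mol at B3LYP-D3(BJ)/def2-SVP.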